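Every atom keeps its bonded neighbours on both sides of the step, the rings stay intact, and start and end carry one and the same drawing. Each shows a rotation around the bond that joins two aromatic rings, through the flat form. In `c1([nH]c(-c2cc3c(cc2)CCCC3)[cH:7][c:4]([c:2]1C#[N:1])-[c:8]1[c:3]2ccccc2[nH][cH:6]1)=S`, compound P, the central six-membered ring holds a ring nitrogen bearing a hydrogen and a carbon doubly bonded to sulfur; a tetrahydronaphthalene unit hangs from the carbon beside that nitrogen, and C4-C8 ties the ring to the five-membered ring of an indole. Of the four atoms beside the axis of compound P, C2 bears a cyano group, C7 bears a hydrogen, C3 belongs to a fused ring and C6 bears a hydrogen. OrbMol v2 (a neural network potential) gave the energies and coordinates. In `[cH:14]1[c:15]([c:9]2ccccc2cc1)-[c:12]1[cH:11]c([nH]c([c:16]1[C:13]#N)=O)-c1ccc2ccccc2c1`, compound Q, a six-membered ring with a ring nitrogen and a carbonyl group carries a naphthalene unit beside the nitrogen, and C12-C15 joins that ring to a second naphthalene unit. Around C12-C15 of compound Q, C16 bears a cyano group, C11 bears a hydrogen, C9 belongs to a fused ring and C14 bears a hydrogen. In `c1ccc(cc1)Nc1[c:24]([c:23]([c:20](s1)C(C)=[O:18])-[c:17]1[cH:21][nH]c2cccc[c:22]12)C#N`, compound R, the central ring is a five-membered thiophene with a phenylamino group on the carbon bonded to sulfur and C24, and C23-C17 leads to the five-membered ring of an indole. Around C23-C17 of compound R, C22 belongs to a fused ring, C21 bears a hydrogen, C20 bears an acyl carbon and C24 bears a cyano group. The acyl carbon on C20 belongs to an acetyl group, whose oxygen is O18. How do the barriers of these three turns rank? The atoms beside each axis meet in pairs during the turn. Going through the plane brings C2 of compound P past C6 and C7 past C3. Where C2 of compound P passes C6, the nearest approach is N1···H6 at 2.27 Å. The twist of one ring against the other of compound P goes from about 35° before the turn to 1° in the transition state and to about 35° after the turn. At the saddle point C16 of compound Q faces C14 and C11 faces C9. Where C16 of compound Q passes C14, the nearest approach is C13···H14 at 2.11 Å. The twist about C12-C15 of compound Q goes from about 60° before the turn to 11° at the transition state and to about 60° after the turn. At the transition state C20 of compound R faces C21 and C24 faces C22. At the saddle point, where C20 of compound R meets C21, O18···H21 is down to 1.89 Å. Before the turn the twist of one ring against the other of compound R is about 45°, at the saddle point 2°, after the turn about 50°. The potential was trained to match ωB97M-V/def2-TZVPD. The energies that follow belong to these same three paths, with the atom labels unchanged. Counting starts at the first minimum, with gas-phase electronic energy. The turn takes a barrier of 3.5 kcal/mol for compound P. One starting conformer of each molecule was followed. The end of compound P lies at 0.1 kcal/mol against the start, which counts as level. The thiophene and indole rings pass through a saddle point 11.3 kcal/mol above the start for compound R. The end of compound R lies at 0.2 kcal/mol against the start, which counts as level. A single way over the top was located for each molecule, and more may exist. The six-membered ring with the carbonyl group and its naphthalene partner need a climb of 18.8 kcal/mol to the saddle point for compound Q. The end minus the start of compound Q comes to 0.2 kcal/mol, and the two count as level. From the lowest barrier to the highest the order is compound P, compound R, compound Q. All three axes carry a cyano group on one side and a fused ring on the other, while the acetyl group and the sulfur-containing five-membered ring appear in compound R alone. These are different molecules, so a gap in barrier need not come from the axis alone.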